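`C[CH:8]=[N+:2]=[N-:1].CC(=O)[C:3]1=[CH:5]C(=O)C=CC1=O`

Before trusting any picture of this reaction, it pays to ask what the drawn structures fix and what they leave open. The bonds change within a ring of five reacting atoms: N1, N2 and C8 come from `C[CH:8]=[N+:2]=[N-:1]`, while C3 and C5 come from `CC(=O)[C:3]1=[CH:5]C(=O)C=CC1=O`. In the first molecule C8 bears a methyl group and a hydrogen, N2 carries the formal positive charge and N1, the terminal atom, the formal negative one. In the second molecule C3 carries the acetyl group and C5 a hydrogen, and each of the two is bonded to a ring carbonyl carbon. The whole change reads `C[CH:8]=[N+:2]=[N-:1].CC(=O)[C:3]1=[CH:5]C(=O)C=CC1=O>>CC(=O)[C@:3]12C(=O)C=CC(=O)[C@H:5]1[N:1]=[N:2][C@@H:8]2C`.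

What must happen is plain from the drawing. C8-C3 forms. N1-C5 forms. C8-N2 drops to a single bond, and C3-C5 drops to a single bond. The product `CC(=O)[C@:3]12C(=O)C=CC(=O)[C@H:5]1[N:1]=[N:2][C@@H:8]2C` then holds a new five-membered ring joined to the six-membered one along the bond between C3 and C5.

What the drawing leaves open comes as questions. Do the two new bonds change side by side or one after the other? Where on the way does the transition state lie? How high is the climb?

To answer anything, one has to know what is being counted. For the bonds, charges are IAO charges and bond orders are Wiberg bond orders in the IAO basis. For the energies, unless something else is named, an energy here is an electronic energy at B3LYP-D3(BJ)/def2-SVP in the gas phase, and a barrier is counted from the complex of the two partners.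

The place to look on the way up is the pair of gaps that have to close, from C8 to C3 and from N1 to C5, each with its bond order. The calculation finds that at 27% of the stretch of the path in which the bonds change the electronic energy at B3LYP-D3(BJ)/def2-SVP in the gas phase is 8.0 kcal/mol above the complex of the two partners, with C8-C3 at 2.45 Å (bond order 0.17), N1-C5 at 2.29 Å (0.21).

A sceptic next wants the position of the top itself. On the same scale, the transition state lies at 46% of the stretch of the path in which the bonds change. Judging position by the bonds is a separate matter, and here judged by how far the bond changes have come, the transition state is early.

Then the height, which is a question of its own. The saddle point stands for a barrier of 10.5 kcal/mol in electronic energy above the complex of the two partners at B3LYP-D3(BJ)/def2-SVP in the gas phase. Does that number depend on the method used for the energy? A second energy on the same geometry gives a barrier of 10.1 kcal/mol in electronic energy above the complex of the two partners at ωB97M-V/def2-TZVP//B3LYP-D3(BJ)/def2-SVP in the gas phase.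

Now the product end. What remains to be checked there is the same pair of distances and the energy beside them. In the computed path, at 98% of the stretch of the path in which the bonds change the electronic energy at B3LYP-D3(BJ)/def2-SVP in the gas phase is 11.5 kcal/mol below the complex of the two partners, with C8-C3 at 1.66 Å (bond order 0.86), N1-C5 at 1.58 Å (0.90).

One question is still without an answer, the one about sequence. Two points of a path show where the atoms stand at two moments; the order of the two bonds needs a measure taken over the whole stretch. By that measure, C8-C3 reaches half of its change at 56% of the stretch of the path in which the bonds change, and N1-C5 reaches half of its change at 56% of that stretch. As for the order itself, along the path N1-C5 and C8-C3 change together.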